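I start at the reactant end of the path, with the drawn structures and nothing else. The labelled reaction is `CC(C)(C)[S@:3](=[O:7])[S:1][CH2:4]c1ccoc1>>CC(C)(C)[S:3][OH:7].c1cc([CH:4]=[S:1])co1`. As drawn, from left to right, this step is a syn elimination of a thiosulfinate over five centres, giving a thiocarbonyl compound and a sulfenic acid.

I read the left side atom by atom. S3 carries the tert-butyl group. S3 also carries O7, drawn with a double bond. S3 is joined to S1 by a single bond. S1 is joined to C4. C4 carries H4, a second hydrogen and a ring. That ring as drawn has five atoms, one of them oxygen.

Now the right side. I see two molecules. One is `CC(C)(C)[S:3][OH:7]`: the former H4 sits on O7, O7 sits on S3, and S3 keeps the tert-butyl group. The other is `[S:1]=[CH:4]c1ccoc1`: C4 is bonded to S1 and keeps the ring.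

I list the changes one by one. H4-O7 forms. H4-C4 breaks. S1-S3 breaks. C4-S1 rises to a double bond. S3-O7 drops to a single bond. H4 has to travel from C4 to O7. The atoms H4, C4, S1, S3 and O7 make up a ring of five atoms at the transition state.

I fix my terms now. The setting, unless another is named: electronic energy, B3LYP-D3(BJ)/def2-SVP, the gas phase, with a barrier measured from the minimum at the reactant end of the path. By bond order is meant the Wiberg bond order in the IAO basis.

Time to walk the path. Where does the transition state lie? 43% of the stretch of the path in which the bonds change lies before the transition state.

The atoms to watch there are H4, between C4 and O7, and the pair S1 and S3. 43% into the stretch of the path in which the bonds change, the electronic energy at B3LYP-D3(BJ)/def2-SVP in the gas phase stands at 13.7 kcal/mol above the minimum at the reactant end of the path; H4-O7 is 1.23 Å long (bond order 0.45), H4-C4 is 1.37 Å long (0.43), S1-S3 is 2.56 Å long (0.44). For this saddle point the calculation finds a barrier that comes to 13.7 kcal/mol in electronic energy above the minimum at the reactant end of the path at B3LYP-D3(BJ)/def2-SVP in the gas phase. Beside it I set a barrier that comes to 25.1 kcal/mol in electronic energy above the minimum at the reactant end of the path at ωB97M-V/def2-TZVP//B3LYP-D3(BJ)/def2-SVP in the gas phase.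

How far have the three forming and breaking bonds come there? The three forming and breaking bonds have made 51% of their change in bond order at the transition state, on average: by that measure (under 40% early, over 60% late) it is central; where it lies on the way, in per cent of the stretch, is another measure.

Now the hydrogen. Do H4-C4 and H4-O7 change together or one after the other? Along the path H4-C4 and H4-O7 change together. At the transition state, which of the two has come further? H4-C4 and H4-O7 are about equally far along at the transition state. And where does S1-S3 reach half of its change? S1-S3 reaches half of its change at 45% of the stretch of the path in which the bonds change. The path has a single stage.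

I move on along the path. My eye stays on H4-O7 and S1-S3. 97% into the stretch of the path in which the bonds change, the electronic energy at B3LYP-D3(BJ)/def2-SVP in the gas phase stands at 4.5 kcal/mol above the minimum at the reactant end of the path; H4-O7 is 0.99 Å long (bond order 0.80), H4-C4 is 2.00 Å long (0.06), S1-S3 is 2.88 Å long (0.15). For the whole step the calculation gives a reaction energy of 3.1 kcal/mol in electronic energy between the minima at the two ends of the path at B3LYP-D3(BJ)/def2-SVP in the gas phase. The def2-SVP basis is too small for the bonds of oxidised sulfur. B3LYP-D3(BJ)/def2-SVP puts this step's reaction energy too low: on the same geometries ωB97M-V/def2-TZVP gives +13.5 kcal/mol.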